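Bonds to make and break, labels on, for `C[C:8]1(C)[CH:6]=[CH:4][C:5](c2ccccc2F)=[CH:3][S:7]1>>C[C:8](C)=[CH:6]/[CH:4]=[C:5](/c1ccccc1F)[CH:3]=[S:7]`: S7-C8 is the one marked to break. As drawn, from left to right, this step is a six-electron ring opening of a 2H-thiopyran, in which the bond from sulfur to the saturated ring carbon breaks, to an open-chain thiocarbonyl compound with a cis middle double bond.

Left side: a six-membered ring running S7, C3, C5, C4, C6, C8 and back to S7, with one sulfur and five carbons. The ring has two double bonds, C5-C3 and C6-C4, joined through the single bond C4-C5. S7 has two single bonds, one to C3 and one to C8. C8 carries two methyl groups and is also bonded to C6. C5 carries an ortho-fluorophenyl group, with the fluorine on the aryl carbon next to the one attached to C5. C3, C4 and C6 each carry one hydrogen.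

Right side: an open chain with the same atom sequence, S7 at one end and C8 at the other. S7-C8 is lost, and no new bond joins two atoms that were apart on the left. The rest is a relay of double bonds along the chain. S7-C3 rises to a double bond, which puts the sulfur at the chain end as a thiocarbonyl sulfur. C5-C3 drops to a single bond. C4-C5 rises to a double bond, and C6-C4 drops to a single bond. C8-C6 rises to a double bond, so the two methyl groups of C8 now sit on a double-bond carbon at the far end. On C4-C5, C5 carries the fluorophenyl group and C3, and C4 carries C6 and one hydrogen.

By reaction energy is meant the difference between the reactant and the product, each at its lowest located minimum; all energies are electronic energies in the gas phase; the two levels differ in how the energy is computed, not in the structures: the geometries are those of B3LYP-D3(BJ)/def2-SVP. For this step the calculation gives a reaction energy of 10.0 kcal/mol at B3LYP/def2-SVP and of 13.5 kcal/mol at B3LYP-D3(BJ)/def2-SVP; that is a shift of +3.5 kcal/mol. Over 290 counted steps of this class, the shift has its median at +2.7 kcal/mol; +1.4 kcal/mol to +4.0 kcal/mol holds eight of ten; this step, one of those counted, lies inside that span. Given a further step of the class, its reaction energy at B3LYP/def2-SVP plus 2.7 kcal/mol stands for the one at B3LYP-D3(BJ)/def2-SVP; 1.3 kcal/mol is the margin, as far as that span reaches from the median; what the margin covers is the shift's spread among the counted steps, not the error of either level. Applied to this step, the rule turns 10.0 kcal/mol into 12.7 kcal/mol (plus 2.7 kcal/mol), against 13.5 kcal/mol at B3LYP-D3(BJ)/def2-SVP, 0.8 kcal/mol away, inside the margin.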